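Let us stand at the reactant end of the path, with every bond as drawn. The molecule on the board is `[H]/N=[C:6](\[C:8](=O)O)[CH2:4][C:5](=O)C#C`. C6 is the imine carbon. It carries the acid group through C8 and the methylene C4, and C4 in turn is bonded to the ketone carbon C5, which bears the ethynyl group. The products we have to reach are `N=[C:6]=[CH2:4]` and `C#C[C:5](=O)[C:8](=O)O`.

We read the bookkeeping off the two drawings. C8-C6 breaks, and that frees the acid carbon from the imine carbon. C4-C5 breaks, and that frees the ketone carbon from the methylene. C8-C5 forms, and it ties the acid carbon to the ketone carbon in the second product. C4-C6, single in the reactant, rises to a double bond in the first product. The reacting atoms C4, C5, C6 and C8 make a ring of four at the transition state.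

That leaves us with questions. How high is the climb? Where on the path does the top lie? Do the three bonds change in one sweep, or does one of them trail the others?

Two conventions go on the board, then we walk. For the bonds, by bond order is meant the Wiberg bond order in the IAO basis. For the energies, what follows is electronic energy at B3LYP-D3(BJ)/def2-SVP in the gas phase wherever nothing else is named, with each barrier counted from the minimum at the reactant end of the path.

We look now at the start of the stretch, and there we want to see how C8 stands between its old partner C6 and its new partner C5. In the computed path, 2% into the stretch of the path in which the bonds change, the electronic energy at B3LYP-D3(BJ)/def2-SVP in the gas phase stands at 26.2 kcal/mol above the minimum at the reactant end of the path; C8-C5 is 2.47 Å long (bond order 0.02), C4-C5 is 1.54 Å long (0.94), C8-C6 is 1.72 Å long (0.82).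

Next we go to the top and ask what it costs. The calculation gives a barrier of 86.8 kcal/mol in electronic energy above the minimum at the reactant end of the path at B3LYP-D3(BJ)/def2-SVP in the gas phase. On the same geometries, a second treatment yields a barrier of 88.5 kcal/mol in electronic energy above the minimum at the reactant end of the path at ωB97M-V/def2-TZVP//B3LYP-D3(BJ)/def2-SVP in the gas phase.

Where on the stretch is that top? Here the transition state comes at 50% of the stretch of the path in which the bonds change. What do the three bonds look like at this place? We find that 50% into the stretch of the path in which the bonds change, the electronic energy at B3LYP-D3(BJ)/def2-SVP in the gas phase stands at 86.8 kcal/mol above the minimum at the reactant end of the path; C8-C5 is 1.94 Å long (bond order 0.47), C4-C5 is 1.63 Å long (0.77), C8-C6 is 2.35 Å long (0.14).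

Now the question of sequence. The bond to watch is the one between the methylene and the ketone carbon. For the pair that shares C5, along the path C4-C5 lags behind C8-C5. For the two bonds that are given up, along the path C4-C5 lags behind C8-C6.

What remains is the product end of the stretch. There we look at the gap between C4 and C5, and at how the link from C8 to C5 has settled. At that end, 99% into the stretch of the path in which the bonds change, the electronic energy at B3LYP-D3(BJ)/def2-SVP in the gas phase stands at 45.0 kcal/mol above the minimum at the reactant end of the path; C8-C5 is 1.57 Å long (bond order 0.86), C4-C5 is 2.29 Å long (0.13), C8-C6 is 2.74 Å long (0.01).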